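A: The forecaster thought at once of a ring contraction when it saw `C[c:3]1[c:9](N)o[nH:2][c:6]1=[O:7]` beside `C[C:3](=[C:6]=[O:7])[C@@:9]1(N)[NH:2]O1`. Let me set out the atoms. In the reactant N2 sits in a five-membered ring between the ring oxygen and C6, and C6 carries O7. C3 bears the methyl group and C9 bears the amino group.

B: And what do the drawn structures demand?

A: N2-C6 breaks and N2-C9 forms. N2, the ring oxygen and C9 then make a three-membered ring. C6 is left outside it, joined to C3 and to O7.

B: How did the forecast go from there to a barrier?

A: The forecaster reasoned that the starting ring is flat and conjugated and that it holds an amide-like link between N2 and C6. It thought that the product gives all of this up for a small ring with two heteroatoms and a cumulated carbonyl unit. The amino group on C9 was expected to help by donating while the new bond is made, and the methyl group on C3 was expected to steady the growing cumulene. The forecaster judged that neither could make up for what is given up. It also argued that a shift of nitrogen across three carbon atoms would have poor orbital overlap. A very high barrier was what it expected.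

B: And the geometry at the top?

A: The forecaster pictured a transition state that would look like the product. The breaking bond should already be long there, and the forming bond should be approaching its final length. Its guess for the position was late.

B: Then to the calculation, geometry to begin with. Which atoms take part at the saddle point?

A: The reacting atoms N2, C6, C3 and C9 make a ring of four atoms. The bond that is given up starts as N2-C6 at 1.43 Å at the reactant end of the path. At the top of the path the optimised structure has N2-C6 at 2.13 Å at the transition state. On that distance, the forecast of 2.10 Å for N2-C6 was 0.03 Å too short, which counts as a hit.

B: What about the other side of the four-membered ring?

A: There the same structure shows N2-C9 at 1.84 Å. The forecast of 1.82 Å for N2-C9 was 0.02 Å too short, which counts as a hit. For scale, the finished small ring has N2-C9 at 1.45 Å at the product end of the path.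

B: Lengths are one measure. How far have the bonds themselves changed?

A: A convention is needed for that: the bond orders are of Wiberg's kind, in the IAO basis and the charges are IAO charges, at B3LYP-D3(BJ)/def2-SVP. By that measure, N2-C6 has covered 75% of the way to its product bond order at the transition state, whereas N2-C9 has covered 45% of the way to its product bond order.

B: Which of the two moves sooner along the path?

A: Along the path N2-C9 lags behind N2-C6. Still, along the path the bonds change in one stage, and the analysis assigns a synchronicity of 0.75 at the transition state.

B: Does nitrogen carry charge while it is between its two carbon partners?

A: The analysis has N2 with a charge of -0.20 e at the reactant end of the path and N2 with a charge of -0.38 e at the transition state.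

B: And the carbon skeleton it crosses?

A: The saddle point has C6-C3 with a bond order of 1.50 and C9-C3 with a bond order of 1.06. The carbonyl end shows C6-O7 with a bond order of 1.97.

B: Where on the way from reactant to product does all this place the saddle point?

A: The two forming and breaking bonds have made 60% of their change in bond order on average. Regarding its position, the blind forecast that the transition state would be late does not hold: the transition state is central.

B: That leaves the energies. Under which convention?

A: Throughout, the level is ωB97M-V/def2-TZVP//B3LYP-D3(BJ)/def2-SVP in the gas phase and the energies are given in electronic energy, unless something else is named; a barrier is counted from the minimum at the reactant end of the path. Between the end points the calculation finds a 45.7 kcal/mol reaction energy in electronic energy between the minima at the two ends of the path at ωB97M-V/def2-TZVP//B3LYP-D3(BJ)/def2-SVP in the gas phase.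

B: How high is the climb to the four-membered ring?

A: The computed path has a barrier of 69.5 kcal/mol in electronic energy above the minimum at the reactant end of the path at ωB97M-V/def2-TZVP//B3LYP-D3(BJ)/def2-SVP in the gas phase. Against that figure, the blind forecast of 60.0 kcal/mol for the barrier in electronic energy above the minimum at the reactant end of the path at ωB97M-V/def2-TZVP//B3LYP-D3(BJ)/def2-SVP in the gas phase was 9.5 kcal/mol too low.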